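A: Two bonds have to break in `C[C@@:8]1(Br)[CH2:7][O:9][C:2]1=O>>C[C:8](Br)=[C:2]=O.[CH2:7]=[O:9]`: C8-C7 and O9-C2.

B: What becomes of the ring?

A: The drawn ring has four atoms: C8, C7, O9 and C2. C8-C2 rises to a double bond, C7-O9 rises to a double bond, and C8 keeps its methyl group and its bromine.

B: And the class of the step?

A: As drawn, from left to right, this step is a [2+2] cycloreversion of a beta-lactone to a ketene and a carbonyl compound.

B: Where does the geometry come from?

A: The saddle point and the minima on both sides were optimised at B3LYP-D3(BJ)/def2-SVP in gas phase. Every other level here is a single point on those geometries.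

B: Then two questions stay open. How high is this saddle point at each level, and how far does each number stand from the value at the geometry's own level?

A: Start with that own level. Unless the sentence names something else, read every energy as electronic energy at B3LYP-D3(BJ)/def2-SVP in the gas phase and every barrier as measured from the reactant at its lowest located minimum. For the opening of the ring, the calculation finds a barrier of 58.5 kcal/mol at B3LYP-D3(BJ)/def2-SVP in the gas phase, in electronic energy, above the reactant at its lowest located minimum.

B: What about B3LYP/def2-SVP?

A: That single point yields a barrier of 59.2 kcal/mol at B3LYP/def2-SVP//B3LYP-D3(BJ)/def2-SVP in the gas phase, in electronic energy, above the reactant at its lowest located minimum.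

B: And B3LYP-D3(BJ)/def2-TZVP?

A: For this saddle point it comes out as a barrier of 55.2 kcal/mol at B3LYP-D3(BJ)/def2-TZVP//B3LYP-D3(BJ)/def2-SVP in the gas phase, in electronic energy, above the reactant at its lowest located minimum.

B: Now M06-2X/6-31G(d).

A: The same structures carry a barrier of 64.9 kcal/mol at M06-2X/6-31G(d)//B3LYP-D3(BJ)/def2-SVP in the gas phase, in electronic energy, above the reactant at its lowest located minimum.

B: PBE0-D3(BJ)/def2-SVP?

A: Here the step has a barrier of 65.1 kcal/mol at PBE0-D3(BJ)/def2-SVP//B3LYP-D3(BJ)/def2-SVP in the gas phase, in electronic energy, above the reactant at its lowest located minimum.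

B: And ωB97M-V/def2-TZVP?

A: The last single point brings a barrier of 62.8 kcal/mol at ωB97M-V/def2-TZVP//B3LYP-D3(BJ)/def2-SVP in the gas phase, in electronic energy, above the reactant at its lowest located minimum.

B: Now the two ends of the step. What lies between the lactone ring and the two products?

A: The step has a 40.6 kcal/mol reaction energy at B3LYP-D3(BJ)/def2-SVP in the gas phase, in electronic energy, between the separate, relaxed molecules of the two sides. Next comes a 36.4 kcal/mol reaction energy at B3LYP/def2-SVP//B3LYP-D3(BJ)/def2-SVP in the gas phase, in electronic energy, between the separate, relaxed molecules of the two sides. The same pair of sides shows a 35.5 kcal/mol reaction energy at B3LYP-D3(BJ)/def2-TZVP//B3LYP-D3(BJ)/def2-SVP in the gas phase, in electronic energy, between the separate, relaxed molecules of the two sides. For the ring and its two fragments there is also a 45.9 kcal/mol reaction energy at M06-2X/6-31G(d)//B3LYP-D3(BJ)/def2-SVP in the gas phase, in electronic energy, between the separate, relaxed molecules of the two sides. Then comes a 48.8 kcal/mol reaction energy at PBE0-D3(BJ)/def2-SVP//B3LYP-D3(BJ)/def2-SVP in the gas phase, in electronic energy, between the separate, relaxed molecules of the two sides. The series closes with a 42.0 kcal/mol reaction energy at ωB97M-V/def2-TZVP//B3LYP-D3(BJ)/def2-SVP in the gas phase, in electronic energy, between the separate, relaxed molecules of the two sides.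

B: Back to the saddle point, then, and to my second question. How far does each barrier stand from the geometry's own level?

A: With B3LYP-D3(BJ)/def2-SVP as the reference, B3LYP/def2-SVP//B3LYP-D3(BJ)/def2-SVP moves the barrier, counted from the reactant at its lowest located minimum, by no more than 0.7 kcal/mol, in electronic energy in the gas phase: the two values count as about the same.

B: Next?

A: With B3LYP-D3(BJ)/def2-SVP as the reference, B3LYP-D3(BJ)/def2-TZVP//B3LYP-D3(BJ)/def2-SVP gives a barrier, counted from the reactant at its lowest located minimum, that is 3.3 kcal/mol lower, in electronic energy in the gas phase.

B: And the remaining three, in the same order?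

A: With B3LYP-D3(BJ)/def2-SVP as the reference, M06-2X/6-31G(d)//B3LYP-D3(BJ)/def2-SVP gives a barrier, counted from the reactant at its lowest located minimum, that is 6.4 kcal/mol higher, in electronic energy in the gas phase. With B3LYP-D3(BJ)/def2-SVP as the reference, PBE0-D3(BJ)/def2-SVP//B3LYP-D3(BJ)/def2-SVP gives a barrier, counted from the reactant at its lowest located minimum, that is 6.6 kcal/mol higher, in electronic energy in the gas phase. With B3LYP-D3(BJ)/def2-SVP as the reference, ωB97M-V/def2-TZVP//B3LYP-D3(BJ)/def2-SVP gives a barrier, counted from the reactant at its lowest located minimum, that is 4.3 kcal/mol higher, in electronic energy in the gas phase.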